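Look first at the groups on this skeleton, in the step as drawn: `FC(F)(F)[C:7]1=[C:3](Cl)[C@H:5]2CC[C@@H:9]1[C:1]2=[O:4]>>[O+:4]#[C-:1].FC(F)(F)[C:7]1=[CH:9]CC[CH:5]=[C:3]1Cl`. Which groups sit on or next to the reacting atoms? C7 carries the trifluoromethyl group and C3 carries the chlorine, and these two carbons share the double bond of the ring. C5 and C9 each carry one hydrogen, and each is joined to C1, the carbonyl carbon, whose oxygen is O4. C5 is bonded to C3, C9 is bonded to C7, and the two are also linked through two methylene groups. So the chlorine stands next to C5 and the trifluoromethyl group stands next to C9. Notice that neither group stands on C1, C5 or C9 themselves. You are looking at a bicycle: a six-membered carbon ring spanned by a one-carbon carbonyl bridge.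

The step drawn here, read from left to right, is a cheletropic loss of carbon monoxide from a cyclic ketone to a diene.

What has to happen to the bonds? Two bonds break, C5-C1 and C9-C1, and on the right C1 is bonded to O4 alone. C1-O4 is drawn as a double bond on the left and as a triple bond on the right. In the ring that stays, C5-C3 rises to a double bond, C7-C9 rises to a double bond, and C3-C7 drops to a single bond. You end with a six-membered ring holding two double bonds, with the chlorine and the trifluoromethyl group on neighbouring carbons.

What would you say from the drawing alone: how high is the climb, which bridge bond moves first, and where along the way is the saddle point? The forecaster expected an easy step. It reasoned that the bridge would leave as a stable diatomic while a conjugated diene would take shape. The forecaster reasoned that the C3-C7 double bond was already aligned to take up the electrons of the two breaking bonds. It concluded that the barrier should be low. The forecaster thought that the two substituents would perturb the step without redirecting it. It expected the ring carbon on the side of the trifluoromethyl group to accommodate developing negative character better. C9-C1 should therefore lengthen a little ahead of C5-C1. The forecaster pictured both cleavages passing through a single transition state on a path of one stage. It reasoned that a strongly exothermic step with a low barrier should have an early transition state.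

Now to the calculation. What follows is electronic energy at B3LYP-D3(BJ)/def2-SVP in the gas phase wherever nothing else is named, with each barrier counted from the minimum at the reactant end of the path. Charges are IAO charges and bond orders are Wiberg bond orders in the IAO basis.

Keep your eye on the two bridge bonds, C5-C1 and C9-C1. At 1% of the stretch of the path in which the bonds change the electronic energy at B3LYP-D3(BJ)/def2-SVP in the gas phase is 9.4 kcal/mol above the minimum at the reactant end of the path, with C5-C1 at 1.64 Å (bond order 0.84), C9-C1 at 1.59 Å (0.88).

Next, go to the top of the climb. Where does the transition state lie? The transition state lies at 50% of the stretch of the path in which the bonds change. How high is it? The calculation gives a 34.5 kcal/mol barrier in electronic energy above the minimum at the reactant end of the path at B3LYP-D3(BJ)/def2-SVP in the gas phase. Beside it stands a 37.2 kcal/mol barrier in electronic energy above the minimum at the reactant end of the path at ωB97M-V/def2-TZVP//B3LYP-D3(BJ)/def2-SVP in the gas phase. On the height, the blind forecast of 16.0 kcal/mol for the barrier in electronic energy above the minimum at the reactant end of the path at B3LYP-D3(BJ)/def2-SVP in the gas phase was 18.5 kcal/mol too low.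

What of the saddle point's place between the two ends of the change? The blind forecast that the transition state would be early does not hold: judged by how far the bond changes have come, the transition state is central.

Do the two bridge bonds go together, or one after the other? C5-C1 reaches half of its change at 44% of the stretch of the path in which the bonds change, and C9-C1 reaches half of its change at 47% of that stretch. At the transition state, C5-C1 and C9-C1 are about equally far along. The blind forecast that C9-C1 would change before C5-C1 along the path stays open: the calculation does not settle it.

How many stages does the path have? The forecast that the path would run in one stage holds: the path has a single stage.

Now go past the saddle point and look at C5-C1 and C9-C1 once more. At 77% of the stretch of the path in which the bonds change the electronic energy at B3LYP-D3(BJ)/def2-SVP in the gas phase is 27.3 kcal/mol above the minimum at the reactant end of the path, with C5-C1 at 2.41 Å (bond order 0.13), C9-C1 at 2.37 Å (0.14). At 77% of that stretch the path is not yet at its end: the energy there lies 20.3 kcal/mol above the minimum at the product end of the path. Last comes a reaction energy in electronic energy between the minima at the two ends of the path at B3LYP-D3(BJ)/def2-SVP in the gas phase that comes to 7.0 kcal/mol. The forecaster's guess of a strongly exothermic step does not hold at this level: the step is uphill.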